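`C[C:2]#[N+:3][N-:4]c1ccccc1.C[C:8]#[C:7]C(F)(F)F`

Start with the bonds to be made and broken, and read their atom labels, C2, N4, C7 and C8, off the reaction as drawn: `C[C:2]#[N+:3][N-:4]c1ccccc1.C[C:8]#[C:7]C(F)(F)F>>C[c:2]1[n:3][n:4](-c2ccccc2)[c:8](C)[c:7]1C(F)(F)F`. As drawn, from left to right, this step is a 1,3-dipolar cycloaddition of a nitrile imine to an alkyne. Now, what is each molecule? Take `C[C:2]#[N+:3][N-:4]c1ccccc1`, the nitrile imine. Its chain runs C2, N3, N4: a triple bond joins C2 to N3, N3 carries the formal positive charge, and N4 carries the formal negative charge. What sits on the ends of that chain? C2 bears a methyl group and N4 bears a phenyl ring. The partner is `C[C:8]#[C:7]C(F)(F)F`, the alkyne, with a triple bond between C7 and C8. Which groups does it carry? C7 bears a trifluoromethyl group and C8 bears a methyl group, and you have two different alkyne carbons. Now match the ends. You have two bonds to form and none to break: C2-C7 forms between the carbon end of the chain and the alkyne carbon with the trifluoromethyl group, and N4-C8 forms between the nitrogen end and the alkyne carbon with the methyl group. What of the two triple bonds? In the drawing, C2-N3 and C7-C8 stand as triple bonds on the left and as bonds of a ring on the right. Look at the product, `C[c:2]1[n:3][n:4](-c2ccccc2)[c:8](C)[c:7]1C(F)(F)F`: the new ring has five members, C2, N3, N4, C8 and C7, and it carries no formal charge on N3 or N4. Counted from the complex of the two partners: electronic energies, gas phase, geometries from B3LYP-D3(BJ)/def2-SVP throughout. This step's barrier reads 9.8 kcal/mol at B3LYP-D3(BJ)/def2-SVP and 9.5 kcal/mol at B3LYP-D3(BJ)/def2-TZVP, a move by -0.3 kcal/mol. In its class 121 steps are computed alike, median move +0.8 kcal/mol; eight of ten are found in the span from 0.0 kcal/mol to +1.2 kcal/mol: this step lies under the lower end of that span. What carries over to a next step computed alike is the barrier at B3LYP-D3(BJ)/def2-SVP plus the class's median, with an allowance of 0.8 kcal/mol, as an estimate of the barrier at B3LYP-D3(BJ)/def2-TZVP: no fewer than eight of ten counted steps lay within the allowance. With no median added, this step's two barriers, 9.8 kcal/mol and 9.5 kcal/mol, are 0.3 kcal/mol apart; adding the median gives 10.6 kcal/mol and leaves 1.1 kcal/mol: outside the allowance; on this step the median added makes the miss larger, not smaller. This step is itself among the 121 steps counted.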